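`COC[C@@]1(C(=O)OC)C[C@@H:8]2[N:4]=[N:6][C@@:9]1(C)[N:3]=[N:5]2`

The bonds at issue, C9-N3 and N5-C8 among those that break and C9-N6, C8-N4, N3-N5 and N4-N6 among those that change order, carry their atom labels in the reaction `COC[C@@]1(C(=O)OC)C[C@@H:8]2[N:4]=[N:6][C@@:9]1(C)[N:3]=[N:5]2>>COC[C@@]1(C(=O)OC)C[CH:8]=[N:4][N:6]=[C:9]1C.[N:5]#[N:3]`. As drawn, from left to right, this step is a retro-Diels-Alder loss of dinitrogen from the bicyclic adduct of an azine and an alkene. The reactant `COC[C@@]1(C(=O)OC)C[C@H:8]2[N:5]=[N:3][C@:9]1(C)[N:6]=[N:4]2` is a neutral bicyclic framework with two bridgehead carbons, C8 and C9, joined by three bridges of two atoms each. One bridge is N4-N6, a nitrogen-nitrogen double bond with N4 on C8 and N6 on C9. The second is N3-N5, also a nitrogen-nitrogen double bond, with N3 on C9 and N5 on C8. The third bridge is all carbon: a methylene group on C8 and a quaternary carbon on C9. Any two bridges make up a six-membered ring, which gives three such rings in the framework. Beyond the rings, C8 carries one hydrogen and C9 a methyl group. The quaternary carbon carries a methyl ester group and a methoxymethyl group, and neither of these groups takes part in the bond changes. The drawing fixes the configuration at C8, at C9 and at the quaternary carbon. Two bonds break: C9-N3 and N5-C8. These two cuts free the whole N3-N5 bridge from the bridgeheads, and N3-N5 rises to a triple bond in dinitrogen, `[N:5]#[N:3]`, where N3 and N5 bear only each other. In the organic product `COC[C@@]1(C(=O)OC)C[CH:8]=[N:4][N:6]=[C:9]1C`, C9-N6 rises to a double bond, C8-N4 rises to a double bond and N4-N6 drops to a single bond, within a six-membered ring of C8, N4, N6, C9, the quaternary carbon and the methylene carbon. C8 keeps its hydrogen, C9 keeps its methyl group, and the quaternary carbon is the one stereocentre left. B3LYP-D3(BJ)/def2-SVP for energies, geometries and harmonic frequencies alike, an ideal gas at 298.15 K and 1 atm; in this class one molecule passes through the saddle point, and barriers count from the reactant at its lowest located minimum. A Gibbs free energy of activation adds to the electronic barrier the changes in zero-point energy, thermal enthalpy and, times minus the temperature, entropy. This reaction's barrier: 10.7 kcal/mol in electronic energy, 9.4 kcal/mol in free energy; the correction is -1.3 kcal/mol. Over 214 counted reactions of the class: a median of -2.2 kcal/mol, -2.4 kcal/mol to -1.9 kcal/mol for four in five; here it lies over that range. What to try on a further reaction of the class: take off 2.2 kcal/mol, allow a margin of 0.3 kcal/mol; at least four cases in five stayed inside that. Here: 8.5 kcal/mol with the median correction, 9.4 kcal/mol by the calculation: 0.9 kcal/mol apart, outside the margin.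

How often such an estimate holds was counted on some computed cases of the class; for further cases it may hold less often.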